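How high is the barrier when this nitrile sulfide meets this imine, and how much does that number depend on the level of theory?

Let us begin with the drawing, because everything starts there: `N#CC[C:2]#[N+:3][S-:4].C[C:7](C)=[N:9]CC#N>>C[C:7]1(C)[C:2](CC#N)=[N:3][S:4][N:9]1CC#N`. On the left, C2 carries a methylene group that bears a cyano group. C2 is triply bonded to N3, which has a formal positive charge and is joined to S4, which has a formal negative charge. In the other molecule, C7 carries two methyl groups and is double-bonded to N9, and N9 carries a methylene group with a cyano group of its own. Now read across to the right. Two bonds form, C2-C7 and S4-N9. C7-N9 drops to a single bond, and C2-N3 is drawn as a double bond. The atoms C2, N3, S4, N9 and C7 make up a five-membered ring in the product, and the two methyl groups stay on C7.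

The step drawn here, read from left to right, is a 1,3-dipolar cycloaddition of a nitrile sulfide to an imine. This way round is computed here as a rival to the other one; whether partners of these two kinds take it in an experiment is not said here.

The saddle point and the minima on both sides were optimised at B3LYP-D3(BJ)/def2-SVP. Every other level is a single point on those geometries. That leaves three questions for us. What does going to each other level do to the barrier? How high is the barrier at each level? And what reaction energy belongs to each?

One convention comes in here: energies are given in electronic energy at B3LYP-D3(BJ)/def2-SVP in the gas phase, unless something else is named, and a barrier is counted from the separated molecules.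

We take the shifts one level at a time, starting with the two levels that share a basis set. For the first of these, in electronic energy in the gas phase, the change from B3LYP-D3(BJ)/def2-SVP to B3LYP/6-31G(d)//B3LYP-D3(BJ)/def2-SVP raises the barrier, counted from the separated molecules, by 14.0 kcal/mol. For the second, in electronic energy in the gas phase, the change from B3LYP-D3(BJ)/def2-SVP to M06-2X/6-31G(d)//B3LYP-D3(BJ)/def2-SVP raises the barrier, counted from the separated molecules, by 5.4 kcal/mol. The remaining level has a basis set of its own, and there in electronic energy in the gas phase, the change from B3LYP-D3(BJ)/def2-SVP to ωB97X-D/6-311+G(d,p)//B3LYP-D3(BJ)/def2-SVP raises the barrier, counted from the separated molecules, by 7.6 kcal/mol.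

With the shifts in hand, we can turn to the barriers themselves, in the same order: on the geometries optimised at B3LYP-D3(BJ)/def2-SVP, the saddle point's and those of the minima on both sides, the barrier in electronic energy above the separated molecules in the gas phase comes to 6.8 kcal/mol at B3LYP-D3(BJ)/def2-SVP, 20.8 kcal/mol at B3LYP/6-31G(d), 12.2 kcal/mol at M06-2X/6-31G(d) and 14.4 kcal/mol at ωB97X-D/6-311+G(d,p).

Now for the other end of the path, where the five-membered ring stands closed. The calculation arrives at a -34.2 kcal/mol reaction energy in electronic energy between the separate, relaxed molecules of the two sides at B3LYP-D3(BJ)/def2-SVP in the gas phase. Next in the same order comes a -20.6 kcal/mol reaction energy in electronic energy between the separate, relaxed molecules of the two sides at B3LYP/6-31G(d)//B3LYP-D3(BJ)/def2-SVP in the gas phase, then a -39.3 kcal/mol reaction energy in electronic energy between the separate, relaxed molecules of the two sides at M06-2X/6-31G(d)//B3LYP-D3(BJ)/def2-SVP in the gas phase. Last stands a -36.7 kcal/mol reaction energy in electronic energy between the separate, relaxed molecules of the two sides at ωB97X-D/6-311+G(d,p)//B3LYP-D3(BJ)/def2-SVP in the gas phase.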